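The isobutyl member: `CC(C)CC(C)(C)[S@H+:2][SiH2-:7]>>CC(C)CC(C)(C)[S:2][SiH3:7]`. The isopropyl member: `CC(C)C(C)(C)[S@@H+:2][SiH2-:7]>>CC(C)C(C)(C)[S:2][SiH3:7]`. Read from left to right, both reactions drawn here are of one class: each is a shift of a hydrogen from sulfur to silicon in the Lewis adduct of a silylene with a single thiol molecule, the second half of the insertion into the S-H bond, computed in the gas phase.

The single change between the two structures: the isobutyl member carries an isobutyl group where the isopropyl member carries an isopropyl group. Everything else in the two drawings is identical, apart from the reactants' opposite stereo marks at S2, which do not affect the barriers. In each reactant, S2 holds H2, a formal positive charge and an alkyl carbon, and is bound to Si7, which holds two hydrogens and a formal negative charge. That alkyl carbon has four bonds: one to S2, two to methyl groups and one to the varied group. The isobutyl group is attached through its methylene carbon, the isopropyl group through its branching carbon. Note for later: the varied group sits one atom away from S2, on the carbon neighbour of S2, and that neighbour has no bond drawn as changing. In both members, Si7-H2 forms and S2-H2 breaks. Each product is neutral, with no hydrogen on S2 and three hydrogens on Si7.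

Both members' barriers are counted from the reactant at its lowest located minimum; one set of geometries, from B3LYP-D3(BJ)/def2-SVP, serves both levels; at 1.0 kcal/mol or less a gap counts as too close to call; the kind of energy and the medium stay the same throughout: electronic energy, in the gas phase. At B3LYP/def2-SVP the calculation gives 18.1 kcal/mol for the isobutyl member and 16.9 kcal/mol for the isopropyl member, a gap of 1.2 kcal/mol with the isopropyl member as the lower. At B3LYP-D3(BJ)/def2-SVP one finds a barrier of 18.6 kcal/mol for the isobutyl member and of 17.8 kcal/mol for the isopropyl member: 0.8 kcal/mol apart, and so too close to call. Going from B3LYP/def2-SVP to B3LYP-D3(BJ)/def2-SVP, the barrier of the isobutyl member moves by +0.5 kcal/mol, that of the isopropyl member by +0.9 kcal/mol; with its sign, as the isopropyl member's barrier less the isobutyl member's, the gap reads -1.2 kcal/mol and then -0.8 kcal/mol: a move of 0.4 kcal/mol. Among 157 counted pairs that 136 reactions of the class form, the sizes of the moves have these medians: 0.8 kcal/mol for a barrier, 0.8 kcal/mol for a gap; for eight of ten gaps the move is 2.2 kcal/mol or less; where the gap is called at B3LYP/def2-SVP, in 72 pairs, the order holds at B3LYP-D3(BJ)/def2-SVP in 31, turns in 7 and is too close to call in 34; this pair is one of those counted. As for a further pair of this class, the gap at B3LYP-D3(BJ)/def2-SVP is estimated as the gap at B3LYP/def2-SVP, plus or minus 2.2 kcal/mol in eight cases of ten; a barrier's own median move, 0.8 kcal/mol, does not exceed a gap's 0.8 kcal/mol; what is counted is what the change of level does to a pair's gap, not the error of either level. For this pair the gap's move is 0.4 kcal/mol: within the 2.2 kcal/mol that covers eight cases of ten; and the order that is called at B3LYP/def2-SVP cannot be called at B3LYP-D3(BJ)/def2-SVP.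

How often such an estimate holds was counted on some computed cases of the class; for further cases it may hold less often.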